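`FC(F)(F)[C:9]1=[C:3](c2ccccc2)[CH2:7][C:6](=[O:8])[CH2:1]1>>[O+:8]#[C-:6].FC(F)(F)[C:9]([C:3](c1ccccc1)=[CH2:7])=[CH2:1]`

`COC(=O)[C:9]1=[C:3](c2ccccc2)[CH2:7][C:6](=[O:8])[CH2:1]1>>COC(=O)[C:9]([C:3](c1ccccc1)=[CH2:7])=[CH2:1].[C-:6]#[O+:8]`

Read from left to right, both reactions drawn here are of one class: each is a cheletropic loss of carbon monoxide from a cyclic ketone to a diene.

What stays the same in the trifluoromethyl member and the methoxycarbonyl member: a five-membered carbon ring holding one ketone, one ring double bond and a phenyl group. Going round the ring, C6 is the carbonyl carbon, double-bonded to O8 and flanked by two methylene carbons, C1 and C7. C7 is bonded to C3, C1 is bonded to C9, and C3 and C9 share the ring double bond. The phenyl group sits on C3 in both.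

Two bonds break, C7-C6 and C1-C6, the two ring bonds at the carbonyl carbon. No bond forms between atoms that were apart in the ring. C7-C3 rises to a double bond, C9-C1 rises to a double bond, C6-O8 rises to a triple bond, and C3-C9 drops to a single bond.

The one change is the group on C9: a trifluoromethyl group in one member, a methyl ester joined through its carbonyl carbon in the other. C9 is in neither breaking bond. It is directly bonded to C1, which is an atom of a breaking bond, and it sits two bonds from C6.

Products in both: carbon monoxide, made of C6 and O8, and an open-chain diene with methylene ends C7 and C1, phenyl on C3 and the varied group on C9.

The kind of energy and the level stay the same throughout: electronic energy, at B3LYP-D3(BJ)/def2-SVP; two barriers that lie 1.0 kcal/mol or less apart count as too close to call; each structure is the one optimised in the gas phase, and the solvent model is laid on it by a single point; both members' barriers are counted from the reactant at its lowest located minimum.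

The trifluoromethyl member comes to a barrier of 55.6 kcal/mol in the gas phase, the methoxycarbonyl member to one of 54.4 kcal/mol: the methoxycarbonyl member has the lower one, by 1.2 kcal/mol.

In a conductor-like polarizable continuum model of acetonitrile the calculation gives 57.7 kcal/mol for the trifluoromethyl member and 56.6 kcal/mol for the methoxycarbonyl member, a gap of 1.1 kcal/mol with the methoxycarbonyl member as the lower.

The barriers move by +2.1 kcal/mol for the trifluoromethyl member and by +2.2 kcal/mol for the methoxycarbonyl member between the gas phase and the conductor-like model of acetonitrile: the gap (the methoxycarbonyl member's barrier less the trifluoromethyl member's) goes from -1.2 kcal/mol to -1.1 kcal/mol and so moves by 0.1 kcal/mol.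

Among 320 counted pairs that 264 reactions of the class form, 2.0 kcal/mol is the median size of a barrier's move and 0.3 kcal/mol that of a gap's; eight of ten gaps move by 0.6 kcal/mol or less; counted over the 131 pairs whose gap is called in the gas phase: the same order in the conductor-like model of acetonitrile in 116, the other order in none, too close to call in 15; this pair is among those counted.

Where a further pair of the class comes in, the gap in the gas phase stands for the gap in the conductor-like model of acetonitrile, give or take 0.6 kcal/mol in eight cases of ten; the barriers themselves move at least twice as far: 2.0 kcal/mol in the median against 0.3 kcal/mol; these numbers leave aside how near the continuum model comes to the truth.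

Here the gap moves by 0.1 kcal/mol and so lies within the 0.6 kcal/mol that eight of ten keep; the methoxycarbonyl member has the lower barrier in the gas phase and in the conductor-like model of acetonitrile alike: the order holds.

How often such an estimate holds was counted on some computed cases of the class; for further cases it may hold less often.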